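In the drawn reaction `CC(=O)[N-:7][N+:2](C)=[CH2:6].COC(=O)[CH:5]=[CH2:1]>>COC(=O)[C@H:5]1[CH2:6][N:2](C)[N:7](C(C)=O)[CH2:1]1`, a methyl group sits on N2 and an acetyl group on N7, while C6 is a methylene end; on the alkene, a methoxycarbonyl group and one hydrogen sit on C5, and C1 is a methylene end. The step drawn here, read from left to right, is a 1,3-dipolar cycloaddition of an azomethine imine to an alkene. In the dipole `CC(=O)[N-:7][N+:2](C)=[CH2:6]`, C6 is double-bonded to N2, which carries the formal positive charge, and N2 is singly bonded to N7, which carries the formal negative charge. The partner `COC(=O)[CH:5]=[CH2:1]` is methyl acrylate, an ester whose double bond is C5-C1. The product `COC(=O)[C@H:5]1[CH2:6][N:2](C)[N:7](C(C)=O)[CH2:1]1` is a neutral molecule built on a five-membered ring. On the product side, C6-C5 forms and N7-C1 forms. C6-N2 drops to a single bond, and C5-C1 drops to a single bond. The formal charges on N2 and N7 are gone from the drawing of the product. There, C6 and C1 are ring methylene groups, and C5 is a stereocentre drawn with a defined configuration, bearing the ester group, a hydrogen, C6 and C1. Each reaction energy is taken between the separate, relaxed molecules of the two sides; the geometries come from B3LYP-D3(BJ)/def2-SVP and stay the same at both levels; electronic energies in the gas phase are used throughout. For this step the calculation gives a reaction energy of -46.3 kcal/mol at M06-2X/def2-TZVP and of -48.6 kcal/mol at ωB97M-V/def2-TZVP: the reaction energy shifts by -2.3 kcal/mol. Among the 238 steps counted for this class, the median shift is -2.9 kcal/mol and eight of ten fall between -3.4 kcal/mol and -2.3 kcal/mol; among those counted, this step lies at the upper end of that span. On a further step of the class, take 2.9 kcal/mol off its reaction energy at M06-2X/def2-TZVP to estimate the one at ωB97M-V/def2-TZVP, with a margin of 0.6 kcal/mol (how far the span above reaches from its median); the margin is on the shift between the two levels alone, not on how accurate either level is. Applied to this step, the rule turns -46.3 kcal/mol into -49.2 kcal/mol (less 2.9 kcal/mol); the calculation at ωB97M-V/def2-TZVP has -48.6 kcal/mol, 0.6 kcal/mol away, inside the margin.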